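`CCC(=O)[C:6]1=[CH:8][O:1][C:9]1(C)C>>CCC(=O)[C:6]([CH:8]=[O:1])=[C:9](C)C`

`C[C:9]1(C)[O:1][CH:8]=[C:6]1c1ccoc1>>C[C:9](C)=[C:6](c1ccoc1)[CH:8]=[O:1]`

As drawn, from left to right, either reaction is a four-electron ring opening of a 2H-oxete.

The propanoyl member and the 3-furyl member share one reacting core. Each reactant contains a four-membered ring of one oxygen and three carbon atoms. In this ring O1 is joined to C8 and to C9, C8 is doubly bonded to C6, and C6 is joined to C9. C8 carries one hydrogen and C9 carries two methyl groups. One bond breaks in both reactions, O1-C9, and no atoms that were apart become bonded. With that break the ring opens, C8-C6 drops to a single bond, C6-C9 rises to a double bond, and O1-C8 rises to a double bond. The one change between the members is the group on C6: a propanoyl group, bound through its carbonyl carbon, in the propanoyl member, and a furan ring, bound through a ring carbon, in the 3-furyl member. That group sits directly on a ring atom whose two ring bonds change order, next to C9, the carbon of the breaking bond; its own bond to C6 stays in place. Each product is an aldehyde with C8 as its carbonyl carbon and a carbon-carbon double bond from C6 to C9, with the two methyl groups on C9 and the varied group on C6.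

A gap is called only where it is larger than 1.0 kcal/mol; electronic energy and the level B3LYP-D3(BJ)/def2-SVP hold for every barrier here; the two barriers have one kind of zero: the reactant at its lowest located minimum; the geometries come from the gas phase for both media.

In the gas phase the barrier is 19.7 kcal/mol for the propanoyl member and 25.1 kcal/mol for the 3-furyl member; the propanoyl member's is the lower by 5.4 kcal/mol.

The barriers in a conductor-like polarizable continuum model of acetonitrile are 17.9 kcal/mol for the propanoyl member and 23.2 kcal/mol for the 3-furyl member; the propanoyl member's is the lower by 5.3 kcal/mol.

The barriers move by -1.8 kcal/mol for the propanoyl member and by -1.9 kcal/mol for the 3-furyl member between the gas phase and the conductor-like model of acetonitrile; with its sign, as the 3-furyl member's barrier less the propanoyl member's, the gap reads +5.4 kcal/mol and then +5.3 kcal/mol: a move of 0.1 kcal/mol.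

Across 368 counted pairs of 264 reactions in this class, the sizes of the moves have these medians: 1.8 kcal/mol for a barrier, 0.4 kcal/mol for a gap; for eight of ten gaps the move is 0.9 kcal/mol or less; where the gap is called in the gas phase, in 296 pairs, the order holds in the conductor-like model of acetonitrile in 287, turns in none and is too close to call in 9; this pair is one of those counted.

Where a further pair of the class comes in, what the gap is in the gas phase serves as the estimate in the conductor-like model of acetonitrile, and 0.9 kcal/mol is what eight of ten keep within; a single barrier is another matter: its median move, 1.8 kcal/mol, is at least twice the gap's, 0.4 kcal/mol; what is counted is how the change of medium carries through a pair, not the error of the continuum model.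

This pair's own move of the gap, 0.1 kcal/mol, lies within the 0.9 kcal/mol of eight in ten; the order of the two holds, with the propanoyl member the lower in the gas phase as in the conductor-like model of acetonitrile.

How often such an estimate holds was counted on some computed cases of the class; for further cases it may hold less often.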